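The forecaster thought at once of a hydrogen molecule added over a four-atom array. It reasoned that the imine and the central ring bond would act together like a pair of conjugated double bonds.

What can be read off the drawing alone? The reactants are `[H]/[N:7]=[C:8](\C)[C:4]12C[CH:9]1C2` and `[H][H]`, and the product is `C[C:8]([NH2:7])=[C:4]1C[CH2:9]C1`. C9-Ha forms and N7-Hb forms. Hb-Ha breaks and C9-C4 breaks. C8-N7 drops to a single bond, and C4-C8 rises to a double bond. The reacting atoms form a ring of six at the saddle point.

How high did the forecaster put the barrier? The forecaster reasoned that splitting the hydrogen molecule in a cyclic array of six centres would be costly. It expected the opening of the bicyclic frame and the conjugated enamine to take something off that cost, so the barrier should come out below that of a plain diene.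

What look did it give the transition state? The forecaster argued that the product should be considerably more stable than the reactants, so that the transition state would be balanced, and it guessed central. It expected the bond from nitrogen to hydrogen to be partly made there. It expected the central carbon-carbon bond to be lengthened and weakened but still present.

What has to be known first is the geometry. The calculation gives, for the four forming and breaking bonds, 1.64 Å for C9-Ha and 1.44 Å for N7-Hb and 0.95 Å for Hb-Ha and 1.78 Å for C9-C4 at the transition state.

A length alone leaves open how far a bond has changed, and for that a scale is needed: bond orders are Wiberg bond orders in the IAO basis and charges are IAO charges, at B3LYP-D3(BJ)/def2-SVP on the data set's geometries. On the two breaking bonds, Hb-Ha has made 48% of its change in bond order at the transition state, and C9-C4 has made 51% of its change in bond order. On the two forming bonds, C9-Ha has made 38% of its change in bond order, and N7-Hb has made 42% of its change in bond order. Over the set, the four forming and breaking bonds have made 45% of their change in bond order on average. How evenly do they share the change? The calculation gives a synchronicity of 0.93 at the transition state. The two bonds that only change order show a bond order of 1.45 for C8-N7 at the transition state and a bond order of 1.37 for C4-C8.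

Is the hydrogen molecule polarised at the saddle point? The calculation gives -0.05 e on Ha and 0.07 e on Hb.

Now the energies, and before them their convention: unless something else is named, an energy here is an electronic energy at B3LYP-D3/TZVP in the gas phase, and a barrier is counted from the separate reactants, each as the data set optimised it on its own. The energies are the RGD1 data set's own, at B3LYP-D3/TZVP; the set assigned the saddle point to this reaction with a trained classifier and reports no path followed from it at a DFT level; bond orders and charges are ours, at B3LYP-D3(BJ)/def2-SVP on the data set's geometries. The calculation gives a barrier of 49.4 kcal/mol in electronic energy at B3LYP-D3/TZVP in the gas phase (above the separate reactants, each as the data set optimised it on its own). What lies on the product side? The calculation gives a reaction energy of -49.5 kcal/mol in electronic energy at B3LYP-D3/TZVP in the gas phase (between the molecules of the two sides, each as the data set optimised it on its own). For the way back it gives a 98.9 kcal/mol reverse barrier in electronic energy at B3LYP-D3/TZVP in the gas phase (above the product as the data set optimised it on its own).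

The verdicts remain, item by item. On the height: the blind forecast of 36.0 kcal/mol for the barrier in electronic energy at B3LYP-D3/TZVP in the gas phase (above the separate reactants, each as the data set optimised it on its own) came out 13.4 kcal/mol too low. On the look of the saddle point: the blind forecast that the transition state would be central holds: the saddle point is central. On the bond to nitrogen: the blind forecast of 1.40 Å for N7-Hb at the transition state came out 0.04 Å too short, which counts as a hit. On the ring bond: the forecast of 1.95 Å for C9-C4 came out 0.17 Å too long.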